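`CC[N+:3](=[CH2:8])[O-:1].N#CC[CH:2]=[CH2:6]>>CC[N:3]1[CH2:8][CH2:6][C@@H:2](CC#N)[O:1]1`

`C1CC1[N+:3](=[CH2:8])[O-:1].N#CC[CH:2]=[CH2:6]>>N#CC[C@H:2]1[O:1][N:3](C2CC2)[CH2:8][CH2:6]1`

One class holds both reactions shown: taken from left to right as drawn, either one is a 1,3-dipolar cycloaddition of a nitrone to an alkene.

The ethyl member and the cyclopropyl member have the same alkene on the left-hand side: a terminal alkene whose double bond joins C6 and C2, with a cyanomethyl group on C2. Beside it stands a nitrone, in which N3 carries a formal positive charge, a double bond to C8 and a single bond to O1, while O1 carries a formal negative charge. On the right-hand side of each reaction stands one neutral molecule, built on a ring of five atoms in the sequence N3, C8, C6, C2, O1. That side has two bonds that the left-hand side lacks: C8-C6 forms and O1-C2 forms. C8-N3 drops to a single bond, and C6-C2 drops to a single bond. Both double bonds of the left-hand side are thus gone, as are the two formal charges. The one group that is changed is the substituent on N3: ethyl in the ethyl member, cyclopropyl in the cyclopropyl member. On the left-hand side it sits on N3, an atom whose bond to C8 changes. On the right-hand side it sits on the same atom, now a ring atom between O1 and C8, the two atoms that carry the new bonds.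

Either member's reaction energy is a difference between the separate, relaxed molecules of the two sides: right-hand side less left-hand side; reaction energies are ranked with their signs, the more negative being the lower, and not ranked at 1.0 kcal/mol or less apart; the four numbers rest on the structures optimised at B3LYP-D3(BJ)/def2-SVP; what is compared throughout is the electronic reaction energy in the gas phase.

The ethyl member's reaction energy at B3LYP-D3(BJ)/def2-SVP amounts to -33.5 kcal/mol, the cyclopropyl member's to -33.7 kcal/mol: a difference of 0.2 kcal/mol, too close to call.

At B3LYP-D3(BJ)/def2-TZVP the reaction energy of the ethyl member is -26.4 kcal/mol and that of the cyclopropyl member -27.5 kcal/mol: the cyclopropyl member is lower in reaction energy by 1.1 kcal/mol.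

The difference, the cyclopropyl member's reaction energy less the ethyl member's, is itself a reaction energy: that of a formal exchange, the cyclopropyl member's reaction run forwards and the ethyl member's run backwards.

Between B3LYP-D3(BJ)/def2-SVP and B3LYP-D3(BJ)/def2-TZVP the shifts in reaction energy are +7.1 kcal/mol for the ethyl member, +6.2 kcal/mol for the cyclopropyl member; the difference was -0.2 kcal/mol and becomes -1.1 kcal/mol: a change of 0.9 kcal/mol.

Within the class (286 counted pairs from 353 reactions), 0.6 kcal/mol is the median size of a difference's change, 7.1 kcal/mol that of a reaction energy's shift; in eight pairs out of ten the change is 1.1 kcal/mol or less; a lower member can be named at B3LYP-D3(BJ)/def2-SVP in 195 pairs: at B3LYP-D3(BJ)/def2-TZVP the same member is lower in 176, the other in none, and the call is too close in 19; the pairs counted for the class include this pair.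

For a pair of the class that was not counted, take the difference as it stands at B3LYP-D3(BJ)/def2-SVP and use that value at B3LYP-D3(BJ)/def2-TZVP: eight pairs out of ten stay within 1.1 kcal/mol; the lower member stays the lower in 176 of 195 pairs that can be ranked; for a single reaction energy the median shift is 7.1 kcal/mol: at least twice a difference's 0.6 kcal/mol; the accuracy of either level is not what these counts test.

This pair's own difference changes by 0.9 kcal/mol between the two settings, within the rule's 1.1 kcal/mol; at B3LYP-D3(BJ)/def2-SVP no lower member can be named, while at B3LYP-D3(BJ)/def2-TZVP the cyclopropyl member lies lower.

How often such an estimate holds was counted on some computed cases of the class; for further cases it may hold less often.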